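Which bonds have to be made and broken in `C=C/[CH:7]=[N+:4](\C)[CH2-:3].CO[CH:6]=[CH2:5]>>C=C[C@H:7]1[N:4](C)[CH2:3][C@H:6](OC)[CH2:5]1`, and what becomes of C7-N4 and C5-C6 once C7-C5 and C3-C6 are there?

The step drawn here, read from left to right, is a 1,3-dipolar cycloaddition of an azomethine ylide to an alkene.

Start with the new connections. C7-C5 forms and C3-C6 forms, and each of these two bonds joins a carbon of one molecule to a carbon of the other. No atom leaves either molecule. C7-N4 drops to a single bond, and C5-C6 drops to a single bond.

Now look at each molecule. The ylide is `C=C/[CH:7]=[N+:4](\C)[CH2-:3]`, and its reacting chain runs C7, N4, C3. N4 carries the positive formal charge and a methyl group, and it is joined to C7 by a double bond. C3 is a methylene end with the negative formal charge, bound to N4 by a bond drawn single on both sides of the arrow. C7 holds one hydrogen and a vinyl group, and the carbon-carbon double bond of that vinyl group stays as drawn.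

The alkene is `CO[CH:6]=[CH2:5]`, a neutral molecule. C6 holds one hydrogen and a methoxy group, attached through its oxygen, and C5 is a methylene end with two hydrogens. As drawn, the methylene end C5 meets C7, and C3 meets C6, the carbon with the methoxy group.

The product `C=C[C@H:7]1[N:4](C)[CH2:3][C@H:6](OC)[CH2:5]1` is a saturated ring of five atoms, N4, C3, C6, C5 and C7, with no formal charges. C7 now bears the vinyl group, C6 the methoxy group and N4 the methyl group, and C7 and C6 are stereocentres.

The geometries come from B3LYP-D3(BJ)/def2-SVP; the barriers, electronic energies in the gas phase, count from the separated molecules. From B3LYP/def2-SVP to B3LYP-D3(BJ)/def2-SVP this step's barrier goes from 9.9 kcal/mol to 2.4 kcal/mol: by -7.5 kcal/mol. The class's own record, 61 steps computed alike: a median move of -9.1 kcal/mol, eight of ten from -10.1 kcal/mol to -7.9 kcal/mol: this step lies over the upper end of that span. For a next step of this class computed alike: add the class's median to the barrier at B3LYP/def2-SVP and allow for 1.2 kcal/mol: so near the sum came to the barrier at B3LYP-D3(BJ)/def2-SVP in eight of ten or more of these steps. This step's own sum, 0.8 kcal/mol, misses its barrier at B3LYP-D3(BJ)/def2-SVP by 1.6 kcal/mol: more than the allowance.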